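I begin with what the forecaster had. It saw the structures, the bonds that change and the question. It saw no number from the calculation. So I write the step out as drawn: `c12n(cc(Br)c1ccc[n:8]2)C(=O)c1cc(C)ccc1.[CH3:3][Cl:1]>>[n+:8]1([CH3:3])c2c(c(cn2C(c2cc(C)ccc2)=O)Br)ccc1.[Cl-:1]`. The drawing shows a displacement of halide from an alkyl halide by a pyridine-type nitrogen. I read the drawing now. N8 is a ring nitrogen with no substituent. The carbonyl group sits on the other ring nitrogen, and both ring nitrogens are joined to one ring carbon. N8-C3 forms. C3-Cl1 breaks. That much is plain.

What would someone conclude from this alone? I retell the forecaster's reasoning step by step. The forecaster reasoned that two neutral molecules become an ion pair here. It expected nothing around them to carry the charges. The forecaster concluded that the transition state should be late. It argued that the acyl group should make N8 a poorer donor than plain pyridine. It thought that the carbonyl and its aryl ring should hinder the approach to N8. The forecaster also thought that the large ring framework should help to spread the positive charge. On balance, the barrier was expected slightly above that of pyridine with chloromethane. The carbon-chlorine bond should be strongly stretched, the forecaster reasoned. It expected the forming bond to stay a little long, with a poorer donor and a hindered approach behind that.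

I commit to those expectations and turn to the calculation. The geometries and energies were produced by a neural network potential, OrbMol v2. For the energies below, barriers start from the separate molecules, in gas-phase electronic energy, unless said otherwise.

How high is the climb? The calculation yields a barrier of 33.5 kcal/mol. The blind forecast of 31.0 kcal/mol for the barrier proved 2.5 kcal/mol too low. The barrier rests on one initial conformer.

Next I go to the saddle point. The charges and the Wiberg bond orders were taken from GFN2-xTB. Its geometry has N8-C3-Cl1 at 179° at the transition state. The two changing bonds there carry a bond order of 0.48 for N8-C3 in the transition structure and a bond order of 0.43 for C3-Cl1.

Now I take the bond that breaks. The reactant has C3-Cl1 measuring 1.79 Å at the reactant end of the path. The saddle point has C3-Cl1 of length 2.41 Å at the transition state. The guess of 2.42 Å for C3-Cl1 lay 0.01 Å too long.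

I finish with the bond that forms. The product has N8-C3 measuring 1.49 Å at the product end. The saddle point has an N8-C3 length of 1.86 Å in the transition structure. The guess of 1.97 Å for N8-C3 was 0.11 Å too long. The potential stands in for ωB97M-V/def2-TZVPD.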